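`Clc1ccc([C@H:1]2[CH:6]=[CH:8][CH2:2]2)cc1>>Clc1ccc(/[CH:1]=[CH:6]/[CH:8]=[CH2:2])cc1`

`c1ccc(C[C@H:1]2[CH:6]=[CH:8][CH2:2]2)cc1>>c1ccc(C/[CH:1]=[CH:6]/[CH:8]=[CH2:2])cc1`

The two reactions shown share their class: either one, taken from left to right as drawn, is an electrocyclic ring opening of a cyclobutene.

The single change between the two reactions lies in the group on C1: a 4-chlorophenyl group in the 4-chlorophenyl member, a benzyl group in the benzyl member. On the left-hand side of each member stands a cyclobutene whose four ring atoms are C1, C6, C8 and C2; C1 is the ring carbon bearing the group, C2 is a ring methylene carbon, and C6 and C8 carry the ring double bond. On the right-hand side of each member stands an open-chain diene, the chain running C1, C6, C8, C2, with C2 as a terminal methylene carbon. The same bonds change in both members. C1-C2 breaks, and with it the four-membered ring is gone. C1-C6 rises to a double bond, C8-C2 rises to a double bond, and C6-C8 drops to a single bond. The group stands on C1 on both sides, an atom whose bonds change. In the 4-chlorophenyl member, a carbon of the benzene ring is bonded directly to C1, and the chlorine sits para to that carbon. In the benzyl member, a methylene carbon is bonded to C1, and the phenyl ring is bonded to that methylene carbon.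

One definition serves both members: right-hand side less left-hand side, taken between the reactant and the product, each at its lowest located minimum; the same structures, optimised at B3LYP-D3(BJ)/def2-SVP, are used for both kinds of energy, and the harmonic frequencies come from that level; reaction energies are ranked with their signs, the more negative being the lower, and not ranked at 1.0 kcal/mol or less apart; the level B3LYP-D3(BJ)/def2-SVP and the gas phase are common to the four reaction energies; free energy is meant at 298.15 K, with each molecule as an ideal gas at 1 atm. The reaction energies in electronic energy are -17.0 kcal/mol (the 4-chlorophenyl member) and -12.9 kcal/mol (the benzyl member); the 4-chlorophenyl member's reaction energy is the lower of the two, by 4.1 kcal/mol. The 4-chlorophenyl member has a reaction energy of -18.1 kcal/mol in free energy, the benzyl member one of -14.6 kcal/mol; the 4-chlorophenyl member's reaction energy is the lower of the two, by 3.5 kcal/mol. The difference, the benzyl member's reaction energy less the 4-chlorophenyl member's, is itself a reaction energy: that of a formal exchange, the benzyl member's reaction run forwards and the 4-chlorophenyl member's run backwards. The step from electronic energy to free energy changes the reaction energy of the 4-chlorophenyl member by -1.1 kcal/mol and that of the benzyl member by -1.7 kcal/mol; that takes the difference from +4.1 kcal/mol to +3.5 kcal/mol: a change of 0.6 kcal/mol. For this class the count runs over 177 pairs, which draw on 120 reactions: this change of the kind of energy shifts a reaction energy by 1.2 kcal/mol and the difference within a pair by 0.4 kcal/mol, median sizes; in eight pairs out of ten the difference changes by at most 0.7 kcal/mol; 114 pairs can be ranked in electronic energy, and in free energy the ranking is unchanged in 108, reversed in none and lost, as too close, in 6; this pair is one of the pairs counted for the class. For one more pair from the class, the difference in electronic energy is kept as the estimate in free energy, with 0.7 kcal/mol either way covering eight cases out of ten; the lower member stays the lower in 108 of 114 pairs that can be ranked; one reaction energy alone shifts by 1.2 kcal/mol in the median, at least double the 0.4 kcal/mol of a difference; the accuracy of the harmonic treatment is not what these counts test. This pair: a change of 0.6 kcal/mol in the difference, within the 0.7 kcal/mol that covers eight pairs in ten; and the 4-chlorophenyl member keeps the lower reaction energy from electronic energy to free energy.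

How often such an estimate holds was counted on some computed cases of the class; for further cases it may hold less often.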